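What does the saddle point of this step look like, and what does reaching it cost? The step as drawn: `CC[N+:2](=[CH2:5])[O-:8].COC(=O)[C:4](C(F)(F)F)=[O:7]>>CC[N:2]1[CH2:5][O:7][C@@:4](C(=O)OC)(C(F)(F)F)[O:8]1`. The step drawn here, read from left to right, is a 1,3-dipolar cycloaddition of a nitrone to a carbonyl group. Here partner A is `[CH2:5]=[N+:2]([O-:8])CC`, which bears N2, C5 and O8, and partner B is `COC(=O)[C:4](=[O:7])C(F)(F)F`, which bears C4 and O7.

Start with the drawing. In partner A, N2 carries the ethyl group and a formal positive charge, is double-bonded to the methylene carbon C5, and is single-bonded to O8, which carries a formal negative charge. In partner B, the carbonyl carbon C4 bears the methoxycarbonyl group and the trifluoromethyl group, and is double-bonded to O7. Two bonds form: C5-O7 and O8-C4. C5-N2 drops to a single bond, and O7-C4 drops to a single bond. The product `CCN1CO[C@@](C(=O)OC)(C(F)(F)F)O1` has a five-membered ring.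

Open questions, then. How long are the new bonds at the saddle point? Which one has come further? Which partner gives electrons? What does bending each partner cost?

Lengths: the optimised structure has 1.96 Å for C5-O7 and 1.75 Å for O8-C4 at the transition state. For the next part, by bond order is meant the Wiberg bond order in the IAO basis, by charge the IAO charge, at B3LYP-D3(BJ)/def2-SVP. C5-O7 stands at 39% of its change in bond order at the transition state, and O8-C4 stands at 53% of its change in bond order. The two old double bonds appear as C5-N2 with a bond order of 1.44 and O7-C4 with a bond order of 1.37. Where between the two ends does this structure lie? This is a central transition state, and along the path the bonds change in one stage.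

Electron flow next. Looking at the frontier orbitals, the gap from the HOMO of partner A to the LUMO of partner B at B3LYP-D3(BJ)/def2-SVP, 3.0 eV, is smaller than the gap from the HOMO of partner B to the LUMO of partner A at B3LYP-D3(BJ)/def2-SVP, 7.5 eV. The oxygen of partner A starts with a charge of -0.50 e on O8 at the reactant end of the path and reaches a charge of -0.39 e on O8 at the transition state. The carbonyl oxygen of partner B starts with a charge of -0.39 e on O7 at the reactant end of the path and reaches a charge of -0.47 e on O7 at the transition state.

Now the energies, where barriers are counted from the complex of the two partners; unless something else is named they are given in enthalpy, in the gas phase, at ωB97M-V/def2-TZVP//B3LYP-D3(BJ)/def2-SVP. This step's numbers are for its exo transition state. How high is the climb? The calculation gives a barrier of 6.4 kcal/mol in enthalpy above the complex of the two partners at ωB97M-V/def2-TZVP//B3LYP-D3(BJ)/def2-SVP in the gas phase. And the price of bending the partners? The electronic distortion energy of partner A at B3LYP-D3(BJ)/def2-SVP in the gas phase, 21.6 kcal/mol, is larger than that of partner B, 16.5 kcal/mol. Opposite that cost stands an electronic interaction energy of -46.2 kcal/mol between the two distorted partners at the transition state at B3LYP-D3(BJ)/def2-SVP in the gas phase. Where does the step end? The path closes with a -14.2 kcal/mol reaction energy in enthalpy between the minima at the two ends of the path at ωB97M-V/def2-TZVP//B3LYP-D3(BJ)/def2-SVP in the gas phase.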